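Student: How high is the barrier for `CC(C(C)C)=[C:4]=[O:2].C[C:6](F)=[C:5]=O>>C/C(C(C)C)=[C:4]1/[O:2][C:5](=O)[C@:6]1(C)F`, and what does its transition state look like?

Tutor: The forecaster's first thought on seeing these structures was that the carbon-carbon contact should come first, with C6 closing on C4 and O2 swinging onto C5 only afterwards. Before we follow that thought, let us read the drawing together. The step drawn here, read from left to right, is a [2+2] cycloaddition of two ketenes to a 4-alkylidene beta-lactone (the diketene type). Partner A is `CC(=[C:4]=[O:2])C(C)C`, which bears O2 and C4, and partner B is `C[C:6](F)=[C:5]=O`, which bears C5 and C6.

Take the atoms one at a time. In partner A, C4 is the central carbon, O2 is its oxygen, and the neighbouring carbon carries a methyl group and an isopropyl group. In partner B, C5 is the central carbon and C6 carries a methyl group and a fluorine. The product holds a four-membered ring. Two new bonds close it: C6-C4 forms and C5-O2 forms. Meanwhile C6-C5 drops to a single bond, and C4-O2 drops to a single bond. The double bond from C4 to the carbon with the methyl and isopropyl groups stays in place outside the ring, and C5 keeps its own carbonyl oxygen.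

Now back to the forecaster and the height of the climb. The forecaster reasoned that the two groups on partner A would make both the approach of C6 to C4 and the bending of that ketene costly. It reasoned that fluorine should make C5 a better acceptor for O2 and should make C6 a poorer nucleophile. The forecaster concluded that these effects together should push the barrier upward. For the geometry, the forecaster expected C6-C4 to be fairly short at the saddle point. It reasoned that C5-O2 should still be long there, because that bond would form largely beyond the saddle point. The forecaster concluded that a transition state with one contact ahead and the other hardly begun would count as central overall.

With those expectations on the table, we can open the calculation and go through it patiently, starting with the geometry. The optimised saddle point has a C6-C4 distance of 2.04 Å at the transition state; for this carbon-carbon contact, the forecast of 2.10 Å for C6-C4 came out 0.06 Å too long, which counts as a hit. The carbon-oxygen contact comes in with a C5-O2 distance of 2.24 Å. The forecast of 2.45 Å for C5-O2 came out 0.21 Å too long. For comparison, the finished ring has a C6-C4 distance of 1.52 Å at the product end of the path and a C5-O2 distance of 1.38 Å.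

Distances are one measure, and bond orders are another. By bond order is meant the Wiberg bond order in the IAO basis, by charge the IAO charge, at B3LYP-D3(BJ)/def2-SVP. The saddle point carries a C6-C4 bond order of 0.35 at the transition state and a C5-O2 bond order of 0.16. The other two changing bonds stand at a C6-C5 bond order of 1.30 and a C4-O2 bond order of 1.56. Put on a scale from reactant to product, C6-C4 has covered 37% of the way to its product bond order, and C5-O2 has covered 16% of the way to its product bond order. The two forming bonds have made 26% of their change in bond order on average, and the path has a synchronicity of 0.61 at the transition state. The blind forecast that the transition state would be central does not hold: the transition state is early. Along the path C5-O2 lags behind C6-C4, and along the path the bonds change in one stage.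

Look next at the frontier orbitals, where we have the HOMO of partner A at -5.9 eV at B3LYP-D3(BJ)/def2-SVP and the LUMO of partner B at -1.9 eV at B3LYP-D3(BJ)/def2-SVP. The other pairing uses the HOMO of partner B at -6.2 eV at B3LYP-D3(BJ)/def2-SVP and the LUMO of partner A at -0.8 eV at B3LYP-D3(BJ)/def2-SVP. The gap from the HOMO of partner B to the LUMO of partner A at B3LYP-D3(BJ)/def2-SVP, 5.4 eV, is larger than the gap from the HOMO of partner A to the LUMO of partner B at B3LYP-D3(BJ)/def2-SVP, 3.9 eV. Charge moves between the molecules too: partner B has given up 0.24 e of charge at the transition state, and partner A has taken up 0.24 e of charge at the transition state.

That leaves the energies, the first part of your question. The level is ωB97X-D/def2-TZVP//B3LYP-D3(BJ)/def2-SVP in the gas phase and the energies are given in electronic energy, unless something else is named; a barrier is counted from the complex of the two partners. The whole step comes to a reaction energy of -40.7 kcal/mol in electronic energy between the minima at the two ends of the path at ωB97X-D/def2-TZVP//B3LYP-D3(BJ)/def2-SVP in the gas phase. Reshaping the molecules has its price, and here the electronic distortion energy of partner A at B3LYP-D3(BJ)/def2-SVP in the gas phase, 14.8 kcal/mol, is larger than that of partner B, 12.0 kcal/mol. Against that price stands an electronic interaction energy of -12.9 kcal/mol between the two distorted partners at the transition state at B3LYP-D3(BJ)/def2-SVP in the gas phase. A first figure for the climb is a barrier in electronic energy above the separated molecules at B3LYP-D3(BJ)/def2-SVP in the gas phase that comes to 14.0 kcal/mol. The figure you asked for is a barrier in electronic energy above the complex of the two partners at ωB97X-D/def2-TZVP//B3LYP-D3(BJ)/def2-SVP in the gas phase that comes to 22.6 kcal/mol. The blind forecast of 28.0 kcal/mol for the barrier in electronic energy above the complex of the two partners at ωB97X-D/def2-TZVP//B3LYP-D3(BJ)/def2-SVP in the gas phase came out 5.4 kcal/mol too high.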